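`[CH:2]#[N+:1][CH2-:6].C[Si](C)(C)C[C:7]#[CH:8]`

Two new bonds have to be made in this step, C2-C8 and C6-C7, and the drawing marks none for breaking. The reaction as drawn is `[CH:2]#[N+:1][CH2-:6].C[Si](C)(C)C[C:7]#[CH:8]>>C[Si](C)(C)C[C:7]1=[CH:8][CH:2]=[N:1][CH2:6]1`. As drawn, from left to right, this step is a 1,3-dipolar cycloaddition of a nitrile ylide to an alkyne.

The ylide, `[CH:2]#[N+:1][CH2-:6]`, is a chain of three heavy atoms: C2 bears one hydrogen and is triply bonded to N1, which carries the formal positive charge, and C6 is a methylene end with the formal negative charge. The alkyne, `[CH:8]#[C:7]C[Si](C)(C)C`, has a terminal carbon, C8, which bears one hydrogen, and an inner carbon, C7, which bears the trimethylsilylmethyl group. As drawn, C2 is joined to C8 and C6 to C7, so the trimethylsilylmethyl group ends up on the ring carbon next to the methylene carbon C6.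

The product, `C[Si](C)(C)C[C:7]1=[CH:8][CH:2]=[N:1][CH2:6]1`, holds a five-membered ring of four carbons and one nitrogen, and it carries no formal charges. In that ring C7 and C8 are joined by a double bond where the alkyne has a triple bond, and N1 carries a double bond to C2. The bonds to silicon are drawn alike on both sides. The drawing says nothing on how the two new bonds share the path, and that is for the calculation to settle.

Throughout, by bond order is meant the Wiberg bond order in the IAO basis, by charge the IAO charge. As for the energies, what follows is electronic energy at B3LYP-D3(BJ)/def2-SVP in the gas phase, with each barrier counted from the complex of the two partners, wherever nothing else is named. Look at the pairs C2 with C8 and C6 with C7: the point at 3% of the stretch of the path in which the bonds change has an electronic energy at B3LYP-D3(BJ)/def2-SVP in the gas phase of 8.6 kcal/mol above the complex of the two partners, with 2.68 Å for C2-C8 (bond order 0.07), 2.71 Å for C6-C7 (0.06).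

Where does the transition state lie on this stretch? 25% of the stretch of the path in which the bonds change lies before the transition state. How far have the two new bonds come there? The two forming bonds have made 20% of their change in bond order at the transition state, on average: by that measure (under 40% early, over 60% late) it is early; where it lies on the way, in per cent of the stretch, is another measure. Which of the two has come further at that point? At the transition state, C6-C7 and C2-C8 are about equally far along. The transition state carries a barrier of 12.8 kcal/mol in electronic energy above the complex of the two partners at B3LYP-D3(BJ)/def2-SVP in the gas phase. Beside it stands a barrier of 14.3 kcal/mol in electronic energy above the complex of the two partners at ωB97M-V/def2-TZVP//B3LYP-D3(BJ)/def2-SVP in the gas phase.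

Over the path as a whole, do the two bonds change one after the other, or both at once? Along the path C6-C7 and C2-C8 change together. In numbers, C6-C7 is half changed at 46% of the stretch of the path in which the bonds change, and C2-C8 is half changed at 49% of that stretch. The path has a single stage.

Return to the pairs C2 with C8 and C6 with C7: the point at 98% of the stretch of the path in which the bonds change has an electronic energy at B3LYP-D3(BJ)/def2-SVP in the gas phase of 75.7 kcal/mol below the complex of the two partners, with 1.60 Å for C2-C8 (bond order 1.04), 1.63 Å for C6-C7 (0.96). From the point at 98% of that stretch the energy has 11.8 kcal/mol yet to fall to the minimum at the product end of the path. The calculation gives a -87.5 kcal/mol reaction energy in electronic energy between the minima at the two ends of the path at B3LYP-D3(BJ)/def2-SVP in the gas phase.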